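What could the forecaster see, and what was hidden from it? It saw two drawn molecules, the product, the list of bonds that change, and the method to be used; it saw no energy, no length and no bond order. To fix names, partner A is `[O-:6][N+:4]#[C:8]Cl`, which bears N4, O6 and C8, and partner B is `[CH2:3]=[CH:1]COC`, which bears C1 and C3. The whole reaction with its labels is `Cl[C:8]#[N+:4][O-:6].COC[CH:1]=[CH2:3]>>COC[C@H:1]1[O:6][N:4]=[C:8](Cl)[CH2:3]1`. From the drawing alone anyone can read that C8-C3 forms and O6-C1 forms, and that the product `COC[C@@H:1]1[CH2:3][C:8](Cl)=[N:4][O:6]1` holds a ring of five atoms. The methoxymethyl group stands on C1, the chlorine on C8, and C3 is the methylene end of the alkene.

How did the forecaster get from there to numbers? The forecaster reasoned that the carbon end of the nitrile oxide would engage the open terminal carbon readily, and that the carbon-carbon distance should therefore be the tighter of the two at the saddle point. It reasoned that the oxygen would approach the substituted carbon from a greater distance. The forecaster thought that the chlorine should ease the climb relative to an unsubstituted nitrile oxide, and that the terminal alkene would ease it further. The forecaster judged that the ether oxygen would matter only slightly to the reacting atoms. It expected a transition state that comes early, with both new contacts still long.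

What has to be known first is the geometry at the saddle point, where the reacting atoms form a ring of five. For the carbon-carbon contact the optimised structure has C8-C3 measuring 2.25 Å at the transition state, against C8-C3 measuring 1.50 Å at the product end of the path. On that distance, the blind forecast of 2.20 Å for C8-C3 at the transition state came out 0.05 Å too short, which counts as a hit. The carbon-oxygen contact comes next: the same structure shows O6-C1 measuring 2.50 Å, to be set beside O6-C1 measuring 1.45 Å at the product end of the path. The blind forecast of 2.42 Å for O6-C1 at the transition state came out 0.08 Å too short, which counts as a hit.

Lengths alone do not say how much bonding there is, so a second measure is needed, and its meaning must be fixed: by bond order is meant the Wiberg bond order in the IAO basis, by charge the IAO charge, at B3LYP-D3(BJ)/def2-SVP. In that measure C8-C3 has made 25% of its change in bond order at the transition state, and O6-C1 has made 18% of its change in bond order. As a single figure, on average the two forming bonds stand at 22% of their change in bond order. The bonds inside the partners can be asked the same question: the analysis finds a bond order of 2.07 for C8-N4, a bond order of 1.70 for C3-C1 and a bond order of 1.41 for O6-N4. Where, then, does the saddle point lie along the way? Here the blind forecast that the transition state would be early holds: this is an early transition state.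

What does it cost to get there? Before any energy is named, the convention: energies are given in electronic energy with zero-point energy at ωB97M-V/def2-TZVP//B3LYP-D3(BJ)/def2-SVP in the gas phase, unless something else is named, and a barrier is counted from the separated molecules. A sceptic asks first where the cost sits. Bending the nitrile oxide takes 13.0 kcal/mol of electronic energy to distort partner A into its transition-state shape at B3LYP-D3(BJ)/def2-SVP in the gas phase. The alkene needs 2.6 kcal/mol of electronic energy to distort partner B into its transition-state shape at B3LYP-D3(BJ)/def2-SVP in the gas phase. Against these stands an electronic interaction energy of -11.9 kcal/mol between the two distorted partners at the transition state at B3LYP-D3(BJ)/def2-SVP in the gas phase. At the geometry's own level this appears as a 3.8 kcal/mol barrier in electronic energy above the separated molecules at B3LYP-D3(BJ)/def2-SVP in the gas phase. How much is released at the far end? The calculation gives a -59.3 kcal/mol reaction energy in electronic energy with zero-point energy between the separate, relaxed molecules of the two sides at ωB97M-V/def2-TZVP//B3LYP-D3(BJ)/def2-SVP in the gas phase. The quantity that was asked for is found as a 10.1 kcal/mol barrier in electronic energy with zero-point energy above the separated molecules at ωB97M-V/def2-TZVP//B3LYP-D3(BJ)/def2-SVP in the gas phase. As to that height, the blind forecast of 13.0 kcal/mol for the barrier in electronic energy with zero-point energy above the separated molecules at ωB97M-V/def2-TZVP//B3LYP-D3(BJ)/def2-SVP in the gas phase came out 2.9 kcal/mol too high.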